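The question is how high the barrier of the step below stands at three levels of theory on one set of geometries, and how far the numbers differ from level to level.

The step as drawn is `C[C:8](=[CH2:5])[N-:6][N+:2]#[C:9]c1ccccc1F>>C[C:8]1=[N:6][N:2]=[C:9](c2ccccc2F)[CH2:5]1`. C9 carries a phenyl ring with a fluorine on the ring carbon next to the point of attachment. C8 carries a methyl group and is double-bonded to the methylene end C5. Between these two carbons stand two nitrogens: N6 has the formal negative charge and N2 the formal positive charge. One bond forms, C9-C5, so the chain C5, C8, N6, N2, C9 closes into a five-membered ring. In that ring N6-C8 rises to a double bond and C8-C5 drops to a single bond. C9-N2 is drawn triple in the reactant and double in the product, and the product carries no formal charges.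

The step drawn here, read from left to right, is a 1,5-electrocyclisation of an N-vinyl nitrile imine.

The reactant, the saddle point and the product were optimised at B3LYP-D3(BJ)/def2-SVP. The levels M06-2X/6-31G(d) and PBE0-D3(BJ)/def2-TZVP are single points on those geometries. Three questions are open. How high is the barrier at the level of the geometries? What do the two single-point levels give? How far does each stand from the geometry's own level?

Barriers are counted from the reactant at its lowest located minimum; unless something else is named they are given in electronic energy, in the gas phase, at B3LYP-D3(BJ)/def2-SVP. The step starts with an 18.5 kcal/mol barrier at B3LYP-D3(BJ)/def2-SVP in the gas phase, in electronic energy, above the reactant at its lowest located minimum. The next single point gives an 18.0 kcal/mol barrier at M06-2X/6-31G(d)//B3LYP-D3(BJ)/def2-SVP in the gas phase, in electronic energy, above the reactant at its lowest located minimum. The remaining one gives a 16.8 kcal/mol barrier at PBE0-D3(BJ)/def2-TZVP//B3LYP-D3(BJ)/def2-SVP in the gas phase, in electronic energy, above the reactant at its lowest located minimum.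

Now the whole step, from the open chain to the ring. The closed ring comes with a reaction energy of -41.3 kcal/mol at B3LYP-D3(BJ)/def2-SVP in the gas phase, in electronic energy, between the reactant and the product, each at its lowest located minimum. Next stands a reaction energy of -50.9 kcal/mol at M06-2X/6-31G(d)//B3LYP-D3(BJ)/def2-SVP in the gas phase, in electronic energy, between the reactant and the product, each at its lowest located minimum. The last of the three is a reaction energy of -47.1 kcal/mol at PBE0-D3(BJ)/def2-TZVP//B3LYP-D3(BJ)/def2-SVP in the gas phase, in electronic energy, between the reactant and the product, each at its lowest located minimum.

What remains is the distance of each single-point barrier from the barrier of the optimising level, taken in the same order. Set against B3LYP-D3(BJ)/def2-SVP, M06-2X/6-31G(d)//B3LYP-D3(BJ)/def2-SVP moves the barrier, counted from the reactant at its lowest located minimum, by 0.5 kcal/mol, which counts as about the same, both in electronic energy in the gas phase. For the remaining level, set against B3LYP-D3(BJ)/def2-SVP, PBE0-D3(BJ)/def2-TZVP//B3LYP-D3(BJ)/def2-SVP lowers the barrier, counted from the reactant at its lowest located minimum, by 1.7 kcal/mol, both in electronic energy in the gas phase.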